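Which bonds have to be made and broken, and between which labelled atoms, in the step `Fc1c(F)c(F)c([C:1]#[N+:6][CH2-:2])c(F)c1F.c1coc([C:9]#[N:3])n1>>Fc1c(F)c(F)c([C:1]2=[N:6][CH2:2][N:3]=[C:9]2c2ncco2)c(F)c1F`?

Two new bonds have to be made, C1-C9 and C2-N3, and no bond has to be broken outright. The step drawn here, read from left to right, is a 1,3-dipolar cycloaddition of a nitrile ylide to a cyano group.

One reactant is the nitrile ylide, a chain of three heavy atoms, C1, N6 and C2, with a carbon-nitrogen triple bond at one end of the chain. As drawn, N6 bears a formal positive charge and C2 a formal negative charge. C2 is a methylene end with two hydrogens. C1 bears a pentafluorophenyl ring, whose five ring carbons other than the point of attachment each carry one fluorine atom. The other reactant is an oxazole with a cyano group on the ring carbon that stands between the ring oxygen and the ring nitrogen. C9 is the carbon of that cyano group, and N3 is its terminal nitrogen, with no substituent.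

The new bond C1-C9 joins the carbon of the ylide to the carbon of the cyano group, and the new bond C2-N3 joins the methylene end to the cyano nitrogen. C9-N3, a triple bond in the reactant, is drawn as a double bond in the product. The triple bond of the ylide is also drawn as a double bond there. The product is one neutral molecule with no formal charges. It contains a new five-membered ring of three carbon atoms and two nitrogen atoms.

The class is one in which two molecules become one; energies, geometries and harmonic frequencies alike come from B3LYP-D3(BJ)/def2-SVP, gas phase; for both reaction energies the reactant side's energy is taken off the product side's: a difference between the separate, relaxed molecules of the two sides. A correction of +4.9 kcal/mol leads from this step's reaction energy of -66.7 kcal/mol in electronic energy to -61.8 kcal/mol with zero-point energy. The correction is a change in zero-point energy, the energy that every vibration keeps even at absolute zero: where two molecules join, part of their translation and rotation turns into new vibrations, which add to the product side's zero-point energy. Whatever the class, over 30,156 computed steps in which two molecules become one, the largest with 28 non-hydrogen atoms, the corrections centre on a median of +4.5 kcal/mol, with four in five between +3.4 kcal/mol and +5.6 kcal/mol; so the rule by the count of molecules reads, for a step of no known class: its electronic reaction energy plus 4.5 kcal/mol, with 1.1 kcal/mol as the margin. That count is mostly of cycloadditions, though, and a whole class of any kind can lie outside its margin. In this one class 54 steps are counted: median correction +5.3 kcal/mol, four fifths of them between +5.0 kcal/mol and +5.9 kcal/mol; this step's own correction lies under that range. On a further step of the class the estimate of the reaction energy with zero-point energy is its electronic reaction energy plus 5.3 kcal/mol, with a margin of 0.6 kcal/mol, that range's farthest reach from its median, which covers at least four in five of the counted steps; neither margin says how accurate a reaction energy is at this level: each measures the spread of the correction. This step by the count of molecules: -62.2 kcal/mol, against -61.8 kcal/mol from the calculation, a gap of 0.4 kcal/mol, inside the count's margin of 1.1 kcal/mol. Worked with the class's median, -66.7 kcal/mol plus 5.3 kcal/mol comes to -61.4 kcal/mol, which lies 0.4 kcal/mol from the computed -61.8 kcal/mol, inside the class's margin of 0.6 kcal/mol; on this step neither rule is the closer; since the class's margin is the longer side of the class's range, a step beyond the end nearer the median can still lie inside that margin.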